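`C/[N+:5]([CH2-:4])=[CH:3]/C.Br[C:7]#[CH:2]`

Two carbon-carbon bonds have to be made in this step, C3-C7 and C4-C2, and the drawing marks no bond as broken outright. Two others change as drawn: C3-N5 drops to a single bond, and C7-C2, the triple bond of the alkyne, ends as the double bond of the ring. The reaction as drawn is `C/[N+:5]([CH2-:4])=[CH:3]/C.Br[C:7]#[CH:2]>>C[N:5]1[CH2:4][CH:2]=[C:7](Br)[C@H:3]1C`.

Take the left-hand partner atom by atom. N5 carries a methyl group and the formal positive charge. C4 is a methylene end on N5 with the formal negative charge. C3 is double-bonded to N5 and bears a methyl group and one hydrogen. In the other partner, C7 carries the bromine, C2 carries a hydrogen, and the triple bond joins them. The new bonds therefore tie C3 to the bromine-bearing carbon and C4 to the hydrogen-bearing one. In the drawn product, N5, C4, C2, C7 and C3 make a ring of five atoms, with the bromine on C7, a methyl group on N5 and another on C3, which is now a stereocentre.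

As drawn, from left to right, this step is a 1,3-dipolar cycloaddition of an azomethine ylide to an alkyne.

For what comes next, unless something else is named, barriers are counted from the complex of the two partners and given in electronic energy, in the gas phase, at B3LYP-D3(BJ)/def2-SVP. Likewise, the charges are IAO charges and the bond orders are of Wiberg's kind, in the IAO basis. Anyone weighing this step for a synthesis wants three answers, and they come one at a time.

Where on the path does the transition state lie? The transition state lies at 18% of the stretch of the path in which the bonds change. How high does it stand? The calculation gives a barrier of 2.6 kcal/mol above the complex of the two partners, in electronic energy at B3LYP-D3(BJ)/def2-SVP in the gas phase. Beside that figure stands a barrier of 4.1 kcal/mol above the complex of the two partners, in electronic energy at ωB97M-V/def2-TZVP//B3LYP-D3(BJ)/def2-SVP in the gas phase. The path runs in one stage. How far have the two forming bonds moved at the transition state? The two forming bonds have made 15% of their change in bond order at the transition state, on average: by that measure (under 40% early, over 60% late) it is early; where it lies on the way, in per cent of the stretch, is another measure.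

Now to the atoms. Next look at the distances from C3 to C7 and from C4 to C2. 25% into the stretch of the path in which the bonds change, the electronic energy at B3LYP-D3(BJ)/def2-SVP in the gas phase stands at 2.2 kcal/mol above the complex of the two partners; C3-C7 is 2.42 Å long (bond order 0.24), C4-C2 is 2.63 Å long (0.22). The same two atom pairs, C3 with C7 and C4 with C2, are the ones to read again. 74% into that stretch the energy stands at -41.9 kcal/mol; C3-C7 is 1.69 Å long (bond order 0.88), C4-C2 is 2.07 Å long (0.73).

The path goes on beyond the point at 74% of that stretch: the energy there is still 44.0 kcal/mol above the minimum at the product end of the path. The step has a -85.9 kcal/mol reaction energy between the minima at the two ends of the path, in electronic energy at B3LYP-D3(BJ)/def2-SVP in the gas phase.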